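How do I read the step `CCC[C@@H:3](C)[C:4](=O)[CH:1]=[N+:7]=[N-:9]>>CCC[C@@H:3](C)[CH:1]=[C:4]=O.[N:7]#[N:9]`, and what can I say about its barrier?

Let us take the reacting atoms as drawn. In the reactant `CCC[C@@H:3](C)[C:4](=O)[CH:1]=[N+:7]=[N-:9]`, C1 carries one hydrogen and the diazo group, with N7 bound to C1, a positive formal charge on N7 and a negative formal charge on the terminal N9. C1 is also bound to C4, the carbonyl carbon of a ketone. The other neighbour of C4 is C3, a stereocentre with a hydrogen, a methyl group and a propyl chain.

As drawn, from left to right, this step is a Wolff rearrangement.

The C1-N7 bond breaks, and N7 and N9 leave as the nitrogen molecule `N#N`, drawn with a triple bond between them where the reactant has a double bond. The C3-C4 bond breaks too, and the C3-C1 bond forms: C3 passes from C4 to C1. The C4-C1 bond rises to a double bond. The product `CCC[C@@H:3](C)[CH:1]=[C:4]=O` is a ketene, with C4 double-bonded to both C1 and the oxygen.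

The structures are the gas-phase ones throughout, and a solvent model is laid on them in single-point calculations; the barriers told here are electronic energies, all at B3LYP-D3(BJ)/def2-SVP; as its zero a barrier has the reactant at its lowest located minimum. This step's barrier is 41.7 kcal/mol in a conductor-like polarizable continuum model of acetonitrile and 42.1 kcal/mol in the SMD (solvation model based on density) continuum model of acetonitrile; the shift with the change of model is +0.4 kcal/mol. In the class as counted, 110 steps, the median of the shifts is +0.6 kcal/mol, and +0.3 kcal/mol to +0.8 kcal/mol is the span of eight in ten; this step is one of the counted; it lies within that span. With a further step of the class in view, the estimate of the barrier in the SMD model of acetonitrile is the value in the conductor-like model of acetonitrile plus 0.6 kcal/mol, in most cases within 0.3 kcal/mol, the span's greatest distance from the median; no error of a continuum model is in that margin, only the spread of the shift. With this step's own numbers the rule reads 41.7 kcal/mol plus 0.6 kcal/mol, or 42.3 kcal/mol, and the calculation in the SMD model of acetonitrile has 42.1 kcal/mol; the gap, 0.2 kcal/mol, lies inside the margin; with nothing added the gap would be 0.4 kcal/mol.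

How often such an estimate holds was counted on some computed cases of the class; for further cases it may hold less often.

On the same geometries the more reliable ωB97M-V/def2-TZVP puts this step's gas-phase barrier 8.3 kcal/mol lower than B3LYP-D3(BJ)/def2-SVP does.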